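Which groups sit on or next to the reacting atoms? In the carbodiimide `[C:5](=[N:9]c1ncco1)=[N:7]c1ncco1`, the carbon C5 is double-bonded to N7 and to N9. Each of these two nitrogens bears an oxazole ring, attached through the ring carbon that lies between the ring oxygen and the ring nitrogen. In the formic acid `[O:8]=[CH:2][OH:1]`, O8 is the carbonyl oxygen on C2, O1 is the hydroxyl oxygen on the same carbon, and H1 is the hydrogen on O1.

What does the step make of these two molecules? It joins them into the single product `O=CO/C(=N\c1ncco1)Nc1ncco1`, and the labels follow each atom across the arrow: `c1coc([N:9]=[C:5]=[N:7]c2ncco2)n1.[O:8]=[CH:2][OH:1]>>c1coc([NH:9]/[C:5](=[N:7]/c2ncco2)[O:8][CH:2]=[O:1])n1`.

The step drawn here, read from left to right, is an addition of a carboxylic acid to a carbodiimide over a ring of six, giving the O-acylisourea.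

Which bonds are new on the product side? Two bonds form. C5-O8 links the carbonyl oxygen of the acid to the central carbon of the carbodiimide, and N9-H1 places the hydrogen on one of the two nitrogens.

Which bond is gone? One bond breaks: O1-H1, the bond that held that hydrogen on the acid.

What becomes of the other bonds at these atoms as drawn? O8-C2 drops to a single bond, C2-O1 rises to a double bond, and N9-C5 drops to a single bond.

What sits at the reacting atoms on the product side? O1 is now the carbonyl oxygen of a formyl group, and O8 bridges that group to C5. N9 carries the former H1 beside its oxazole ring.

The class is one in which two molecules become one; geometries, harmonic frequencies and energies are all computed at B3LYP-D3(BJ)/def2-SVP in the gas phase; for both reaction energies the reactant side's energy is taken off the product side's: a difference between the separate, relaxed molecules of the two sides. This step's reaction energy: -18.9 kcal/mol in electronic energy, -16.4 kcal/mol with zero-point energy; the correction is +2.5 kcal/mol. Zero-point energy is what vibrations hold even at absolute zero, and the correction is its change from the reactant side to the product side; where two molecules join, part of their translation and rotation turns into new vibrations, which add to the product side's zero-point energy. Whatever the class, over 30,156 computed steps in which two molecules become one, the largest with 28 non-hydrogen atoms, the corrections have +4.5 kcal/mol as their median, and four in five of them lie from +3.4 kcal/mol to +5.6 kcal/mol; for a similar step of a class not counted here the rule by the count of molecules says: add 4.5 kcal/mol to its electronic reaction energy; margin 1.1 kcal/mol. That count is mostly of cycloadditions, though, and a whole class of any kind can lie outside its margin. Among 71 counted steps of this class the median correction is +2.7 kcal/mol; +2.5 kcal/mol to +3.0 kcal/mol holds four in five; the step told here stands at the lower end of that range. For a further step of the class: add 2.7 kcal/mol to its electronic reaction energy to obtain the one with zero-point energy; margin 0.3 kcal/mol, and at least four in five of the counted corrections lie that near the median; what the margin covers is the correction's spread, not the error of a reaction energy. On this step the rule by the count of molecules gives -14.4 kcal/mol against -16.4 kcal/mol computed: 2.0 kcal/mol apart, outside the count's margin of 1.1 kcal/mol. Worked with the class's median, -18.9 kcal/mol plus 2.7 kcal/mol comes to -16.2 kcal/mol, which lies 0.2 kcal/mol from the computed -16.4 kcal/mol, inside the class's margin of 0.3 kcal/mol; on this step the class's rule is the closer of the two.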